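The three-nitrogen chain of `CC[N-:2]/[N+:7](C)=[N:3]/C` carries an ethyl group and the formal negative charge on N2, a methyl group and the formal positive charge on the central N7, and a methyl group on N3, which is drawn double-bonded to N7. In `Cl[C:6]#[CH:4]`, chlorine sits on C6 and hydrogen on C4. With both partners labelled, the step reads `CC[N-:2]/[N+:7](C)=[N:3]/C.Cl[C:6]#[CH:4]>>CC[N:2]1[N:7](C)[N:3](C)[CH:4]=[C:6]1Cl`. The step drawn here, read from left to right, is a 1,3-dipolar cycloaddition of an azimine to an alkyne. Two bonds form, N3-C4 and N2-C6, so N2, N7, N3, C4 and C6 close a ring of five atoms. The triple bond C4-C6 drops to a double bond, and N3-N7 drops to a single bond.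

The forecaster reasoned that the ethyl and methyl groups would raise the highest occupied orbital of the azimine. The forecaster reasoned that chlorine would make C4 the more electrophilic end of the alkyne. The forecaster judged that N2 joining C6 ran somewhat against polarity matching. It concluded that the barrier would sit somewhat above the lowest values. The forecaster assumed that the linear alkyne would have to distort. For the reaction energy, one would expect a strongly exothermic change, since a triple bond would give way to a double bond and two new single bonds. The forecaster argued that the azimine would start as a high-energy molecule and end in a stable ring.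

Turning to the numbers, what follows is electronic energy at ωB97M-V/def2-TZVP on geometries from B3LYP-D3(BJ)/def2-SVP in the gas phase wherever nothing else is named, with each barrier counted from the separated molecules. The calculation finds a 17.2 kcal/mol barrier in electronic energy above the separated molecules at ωB97M-V/def2-TZVP//B3LYP-D3(BJ)/def2-SVP in the gas phase. The blind forecast of 14.0 kcal/mol for the barrier in electronic energy above the separated molecules at ωB97M-V/def2-TZVP//B3LYP-D3(BJ)/def2-SVP in the gas phase was 3.2 kcal/mol too low.

Zero-point energy enters next, with an 18.4 kcal/mol barrier in electronic energy with zero-point energy above the separated molecules at ωB97M-V/def2-TZVP//B3LYP-D3(BJ)/def2-SVP in the gas phase. Enthalpy comes after it, with a 17.7 kcal/mol barrier in enthalpy above the separated molecules at ωB97M-V/def2-TZVP//B3LYP-D3(BJ)/def2-SVP in the gas phase. Free energy brings a 29.5 kcal/mol barrier in free energy (harmonic, 1 atm) above the separated molecules at ωB97M-V/def2-TZVP//B3LYP-D3(BJ)/def2-SVP in the gas phase. A second treatment of the low modes yields a 29.9 kcal/mol barrier in free energy (low modes after Grimme, 1 atm) above the separated molecules at ωB97M-V/def2-TZVP//B3LYP-D3(BJ)/def2-SVP in the gas phase. The standard state of a free energy for dissolved species is a fixed molar concentration of each species, in place of a fixed pressure. On that footing the harmonic treatment stands at a 27.6 kcal/mol barrier in free energy (harmonic, 1 M) above the separated molecules at ωB97M-V/def2-TZVP//B3LYP-D3(BJ)/def2-SVP in the gas phase. The treatment after Grimme stands at a 28.0 kcal/mol barrier in free energy (low modes after Grimme, 1 M) above the separated molecules at ωB97M-V/def2-TZVP//B3LYP-D3(BJ)/def2-SVP in the gas phase.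

The count can also begin at the complex of the two partners, the minimum at the reactant end of the path. From that starting point the calculation shows a 19.7 kcal/mol barrier in electronic energy above the complex of the two partners at ωB97M-V/def2-TZVP//B3LYP-D3(BJ)/def2-SVP in the gas phase. The same starting point carries a 21.4 kcal/mol barrier in free energy (low modes after Grimme, 1 atm) above the complex of the two partners at ωB97M-V/def2-TZVP//B3LYP-D3(BJ)/def2-SVP in the gas phase.

The path closes with a reaction energy in electronic energy between the minima at the two ends of the path at ωB97M-V/def2-TZVP//B3LYP-D3(BJ)/def2-SVP in the gas phase that comes to -51.0 kcal/mol. The relaxed molecules show a reaction energy in electronic energy between the separate, relaxed molecules of the two sides at ωB97M-V/def2-TZVP//B3LYP-D3(BJ)/def2-SVP in the gas phase that comes to -60.3 kcal/mol. The blind forecast of -50.0 kcal/mol for the reaction energy in electronic energy between the separate, relaxed molecules of the two sides at ωB97M-V/def2-TZVP//B3LYP-D3(BJ)/def2-SVP in the gas phase was 10.3 kcal/mol too high.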